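Bonds to make in `C[CH:7]=[N+:6]=[N-:8].Fc1c(F)c(F)c(C[C:3]#[CH:4])c(F)c1F>>C[C@H:7]1[N:6]=[N:8][CH:4]=[C:3]1Cc1c(F)c(F)c(F)c(F)c1F`: C7-C3 and N8-C4. As drawn, nothing breaks outright: C7-N6 drops to a single bond and C3-C4 drops to a double bond. C7, N6, N8, C4 and C3 end up as a ring of five atoms.

That drawing is the pentafluorophenyl member, with the alkyne `[CH:4]#[C:3]Cc1c(F)c(F)c(F)c(F)c1F`. The 2-fluorophenyl member swaps it for `[CH:4]#[C:3]Cc1ccccc1F`, and the diazo compound `CC=[N+]=[N-]` stays put in both. The one change is the aryl ring: five fluorines on it in one member, a single fluorine beside the ring carbon carrying the methylene in the other. The aryl ring hangs on that methylene, and the methylene hangs on C3. The change therefore sits one carbon away from C3, an atom that takes on a new bond, and C4 is one atom beyond that.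

Open questions for later me. Does the barrier move between the members? Does C7-C3, the bond at the carbon carrying the methylene, look different from one member to the other at the transition state? And N8-C4, at the other end of the alkyne? Where does each step end?

Convention for everything below: unless the sentence names something else, read every energy as electronic energy at ωB97M-V/def2-TZVP on geometries from B3LYP-D3(BJ)/def2-SVP in the gas phase and every barrier as measured from the complex of the two partners. On the barrier itself, from the pentafluorophenyl member to the 2-fluorophenyl member the barrier in electronic energy above the complex of the two partners at ωB97M-V/def2-TZVP//B3LYP-D3(BJ)/def2-SVP in the gas phase goes up by 1.4 kcal/mol, from 17.3 kcal/mol to 18.7 kcal/mol.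

Now the two transition states, and for those I need the other convention: bond orders are Wiberg bond orders in the IAO basis and charges are IAO charges, at B3LYP-D3(BJ)/def2-SVP. Start at C7-C3, whose C3 carries the changed side chain, then go on to N8-C4 and the charges on C7, N8, C3 and C4. Side by side, the two members are about the same in the C7-C3 distance, the N8-C4 distance, the charge on C7, the charge on N8, the charge on C3 and the charge on C4, all at the transition state. And where does each saddle point sit along its path? The transition state is early in both members.

Both paths end in a ring of five atoms, `C[C@H]1N=NC=C1Cc1c(F)c(F)c(F)c(F)c1F` for the pentafluorophenyl member and `C[C@H]1N=NC=C1Cc1ccccc1F` for the 2-fluorophenyl member. Comparing those ends, the reaction energy in electronic energy between the minima at the two ends of the path at ωB97M-V/def2-TZVP//B3LYP-D3(BJ)/def2-SVP in the gas phase for the pentafluorophenyl member, -56.6 kcal/mol, is lower than that for the 2-fluorophenyl member, -54.6 kcal/mol.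

Last check, how far the effect hangs on the method: the calculation has a barrier for the pentafluorophenyl member of 15.8 kcal/mol in electronic energy above the complex of the two partners at B3LYP-D3(BJ)/def2-SVP in the gas phase and a barrier for the 2-fluorophenyl member of 16.6 kcal/mol in electronic energy above the complex of the two partners at B3LYP-D3(BJ)/def2-SVP in the gas phase.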